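The job in `C/[N:9]=[N+:1](\C)[N-:2]C(=O)C(F)(F)F.N#CC[CH:5]=[CH2:8]>>C[N:9]1[N:1](C)[N:2](C(=O)C(F)(F)F)[CH2:8][C@H:5]1CC#N` is to make two new bonds and give up two double bonds: N9-C5 forms, N2-C8 forms, N9-N1 drops to a single bond and C5-C8 drops to a single bond. One partner, `C/[N:9]=[N+:1](\C)[N-:2]C(=O)C(F)(F)F`, is a chain of three nitrogens: N9, N1 and N2. N9 carries a methyl group and is double-bonded to N1. N1 carries another methyl group and the formal plus charge. N2, at the other end of the chain, carries the formal minus charge and a trifluoroacetyl group. The other partner, `[CH2:8]=[CH:5]CC#N`, is a terminal alkene. C8 is its methylene end, and C5 is the inner alkene carbon, which bears the cyanomethyl group. The cyano group takes no part, and its triple bond is drawn the same on both sides of the arrow.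

Now pair the ends. N9 joins C5 and N2 joins C8, so the methylene end is tied to the nitrogen with the trifluoroacetyl group, and the carbon with the cyanomethyl group is tied to a nitrogen with a methyl group. Counting round the product, `C[N:9]1[C@H:5](CC#N)[CH2:8][N:2](C(=O)C(F)(F)F)[N:1]1C`, gives a saturated five-membered ring: N9, N1, N2, C8, C5 and back to N9. Nothing leaves and no hydrogen moves. N1 now has three single bonds, to N9, to N2 and to its methyl group, and the formal charges on N1 and N2 are gone as drawn. C5 is now a stereocentre, bearing a hydrogen, the cyanomethyl group, N9 and C8.

All of this belongs to one reaction step as drawn, and its transition state has the endo shape. The structures leave one question open: how high the barrier of this step is.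

Each number in a solvent rests on single points at the gas-phase geometries, in electronic energy at B3LYP-D3(BJ)/def2-SVP, and is set against the gas phase; the barrier is counted from the complex of the two partners; up to 0.5 kcal/mol counts as about the same. The calculation gives the endo transition state a barrier of 19.8 kcal/mol in the gas phase. For acetonitrile, the conductor-like model leaves the barrier unchanged to the tenth of a kcal/mol; SMD lowers it by 0.3 kcal/mol: both count as about the same as in the gas phase. For toluene, the conductor-like model raises the barrier by 0.1 kcal/mol; SMD lowers it by 0.1 kcal/mol: both count as about the same as in the gas phase. Acetonitrile and toluene leave the barrier about where the other does, 0.1 kcal/mol apart, both in the conductor-like model. By charge is meant the IAO charge. The labelled atoms are N9, N1 and N2 of the nitrogen chain and C5 and C8 of the alkene, and at them N9-C5 forms, N2-C8 forms, N9-N1 drops to a single bond and C5-C8 drops to a single bond. At the transition state the labelled atoms bear 0.29 e less charge, signs aside, than at the reactant end of the path. In every 100 steps computed alike whose labelled atoms bear over 0.10 e less charge, signs aside, at the transition state, acetonitrile in the conductor-like model lowers the barrier in 31, raises it in 34 and leaves it about the same in 35: this step belongs to the 35 with about the same barrier; in SMD acetonitrile leaves this step's barrier about the same.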